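What happens to the atoms in this step, and how high is its barrier?

Start with the groups on the reacting atoms in `C/[C:3](O)=[C:7](\N)[C:4](O)=[O:2]>>C[C:3]1(O)[O:2][C:4](O)=[C:7]1N`: C3 carries a methyl group and a hydroxyl group, C7 carries an amino group, and C4 carries a hydroxyl group. The class of this step gathers steps that start from one molecule, drawn from a public data set and recomputed at one level, in each of which, as here, a carbon-oxygen bond forms, a carbon-carbon single bond becomes a double bond, a carbon-carbon double bond becomes a single bond and a carbon-oxygen double bond becomes a single bond. For the class it counts which bonds change and which of them share an atom, nothing else in the molecule; no member has more than 8 non-hydrogen atoms.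

The reactant `C/[C:3](O)=[C:7](\N)[C:4](=[O:2])O` is an open-chain carboxylic acid. C4 is its acid carbon and O2 its carbonyl oxygen. C3 and C7 are the two ends of a carbon-carbon double bond, with the hydroxyl group on one end and the amino group on the other, and C7 is the end joined to C4. The new bond is C3-O2, which links the carbonyl oxygen to the hydroxyl-bearing end of the double bond. In the same step C7-C3 drops to a single bond, C4-C7 rises to a double bond, and C4-O2 drops to a single bond. At the saddle point the reacting atoms form a ring of four atoms. The product `C[C:3]1(O)[O:2][C:4](O)=[C:7]1N` has a new ring in which O2 bridges C3 and C4. C3 is now a saturated carbon bearing O2 beside its methyl and hydroxyl groups, and the new double bond joins the hydroxyl-bearing C4 to the amino-bearing C7.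

In this class one molecule passes through the saddle point; its barriers here are measured from the minimum at the reactant end of the path, at B3LYP-D3(BJ)/def2-SVP, gas phase, on that level's own geometries and harmonic frequencies. Zero-point energy is what a molecule's vibrations keep at absolute zero; a barrier takes in its change from starting point to saddle point. A correction of -1.3 kcal/mol leads from this step's barrier of 59.0 kcal/mol in electronic energy to 57.7 kcal/mol with zero-point energy. Four in five of 108 counted steps of the class show a correction from -1.6 kcal/mol to -0.3 kcal/mol, median -0.9 kcal/mol; this step's correction lies inside that range. Taking 0.9 kcal/mol off the electronic barrier of each of these steps gave the one with zero-point energy to within 0.7 kcal/mol in at least four cases in five: the margin to keep. Tried on this step: 59.0 kcal/mol with 0.9 kcal/mol taken off comes to 58.1 kcal/mol; the calculation gives 57.7 kcal/mol: 0.4 kcal/mol off, inside the margin.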